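The drawing to start from is `COC[C:2]#[N+:6][S-:1].Fc1cccc([CH:5]=[O:8])c1>>COC[C:2]1=[N:6][S:1][C@@H:5](c2cccc(F)c2)[O:8]1`. A methoxymethyl group sits on C2, which is joined to N6, and S1 stands at the open end on the other side of N6. The drawing puts a formal positive charge on N6 and a formal negative charge on S1. C5 is a carbonyl carbon that bears one hydrogen and a fluorinated phenyl ring, and O8 is its carbonyl oxygen.

The step drawn here, read from left to right, is a 1,3-dipolar cycloaddition of a nitrile sulfide to a carbonyl group.

Partner A is `COC[C:2]#[N+:6][S-:1]`, which bears S1, C2 and N6, and partner B is `[O:8]=[CH:5]c1cccc(F)c1`, which bears C5 and O8.

Which bonds have to change? C2 must bond to O8 and S1 must bond to C5, so two bonds form and a ring closes through N6. O8-C5 drops to a single bond. C2-N6 is drawn triple on the left and double on the right. Three things stay open: how far each bond has come at the saddle point, which partner gives up charge, and how high the climb is.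

How long are the new bonds at the saddle point? The optimised structure has C2-O8 at 1.91 Å and S1-C5 at 2.56 Å at the transition state. The closed ring has C2-O8 measuring 1.37 Å at the product end of the path and S1-C5 measuring 1.89 Å.

Bond orders give the second measure, and by bond order is meant the Wiberg bond order in the IAO basis, by charge the IAO charge, at B3LYP-D3(BJ)/def2-SVP. Does one new bond carry more order than the other? The bond order of C2-O8 at the transition state, 0.35, and that of S1-C5, 0.37, are about the same. The two old bonds show a C2-N6 bond order of 2.20 at the transition state and an O8-C5 bond order of 1.48.

Where does this put the saddle point between the two ends? On average the two forming bonds stand at 36% of their change in bond order, and the transition state is early. The path has a single stage.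

Which partner gives electrons to the other? In the calculation, partner A has given up 0.15 e of charge at the transition state, and partner B has taken up 0.15 e of charge at the transition state. Among the frontier orbitals, the gap from the HOMO of partner B to the LUMO of partner A at B3LYP-D3(BJ)/def2-SVP, 6.5 eV, is larger than the gap from the HOMO of partner A to the LUMO of partner B at B3LYP-D3(BJ)/def2-SVP, 3.8 eV.

Energies come next. Unless something else is named, barriers are counted from the complex of the two partners and given in electronic energy, in the gas phase, at ωB97M-V/def2-TZVP//B3LYP-D3(BJ)/def2-SVP.

What does it cost to bend each partner into shape? The electronic distortion energy of partner A at B3LYP-D3(BJ)/def2-SVP in the gas phase, 19.8 kcal/mol, is larger than that of partner B, 5.6 kcal/mol. Against that cost stands an electronic interaction energy of -24.9 kcal/mol between the two distorted partners at the transition state at B3LYP-D3(BJ)/def2-SVP in the gas phase.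

How high is the climb from the complex? The calculation gives a barrier that comes to 12.4 kcal/mol above the complex of the two partners, in electronic energy at ωB97M-V/def2-TZVP//B3LYP-D3(BJ)/def2-SVP in the gas phase.

Where does the step end? The closed ring lies at a -29.1 kcal/mol reaction energy between the minima at the two ends of the path, in electronic energy at ωB97M-V/def2-TZVP//B3LYP-D3(BJ)/def2-SVP in the gas phase.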